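In the substrate `N#CCCSC1=NC(c2cccc(F)c2)=C[C@H](c2cc3cc(Cl)ccc3n[c:9]2[Cl:6])N1`, C9 carries Cl6 and is bonded to the ring nitrogen of a fused bicyclic ring system. The other ring neighbour of C9 bears a six-membered ring with two nitrogen atoms, and that ring holds a sulfur chain ending in a cyano group. A second chlorine sits on the other ring of the bicyclic system. The partner is the phenoxide `c1cc[c:2]([O-:5])cc1`, whose negative charge is drawn on O5, and O5 is bonded to C2 of the phenyl ring. The products are `N#CCCSC1=NC(c2cccc(F)c2)=C[C@H](c2cc3cc(Cl)ccc3n[c:9]2[O:5][c:2]2ccccc2)N1` and `[Cl-:6]`. In the first of these, O5 links C9 and C2; the second is the chloride ion. One bond forms and one breaks: C9-O5 forms and C9-Cl6 breaks. The step is an attack of an anionic nucleophile on a halogen-bearing aromatic carbon.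

What should the structures alone lead one to look for? The forecaster reasoned that the ring nitrogen beside C9 could take up negative charge during the attack. The forecaster thought that the fused benzo ring with its remote chlorine should add further stabilisation. The forecaster judged phenoxide a weak nucleophile and chloride a good leaving group, so no addition intermediate should appear. A single transition state would then have the oxygen substantially bonded to C9. The forecaster assumed that the loss of chloride was coupled to the attack, so the carbon-chlorine bond should be clearly stretched. It reasoned that the phenoxide would have to give up part of its attraction to the substrate to reach C9, which should raise the barrier. The forecaster argued that charge spread over the ring system should offset part of that cost.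

Now the saddle point. The optimised structure has 1.82 Å for C9-O5 and 1.82 Å for C9-Cl6 at the transition state. For reference, the computation finds C9-Cl6 measuring 1.75 Å at the reactant end of the path and C9-O5 measuring 1.37 Å at the path's end. On the carbon-oxygen distance, the blind guess of 1.87 Å for C9-O5 at the saddle point came out 0.05 Å too long. The guess of 2.12 Å for C9-Cl6 turned out 0.30 Å too long. How far have the bonds changed in this picture? The charges and the Wiberg bond orders are from GFN2-xTB. The computed values are C9-O5 with a bond order of 0.48 at the transition state, C9-Cl6 with a bond order of 0.85 and C2-O5 with a bond order of 1.21. Which partner gives up electrons? The phenoxide has given up charge at the saddle point, and the substrate has taken up charge at the transition state.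

How high is the climb? Energies and structures stem from a neural network potential named OrbMol v2. Energies are gas-phase electronic energy, measured from the two partners' complex, unless noted. The calculation arrives at a barrier that comes to 15.2 kcal/mol. The blind forecast of 20.0 kcal/mol for the barrier was 4.8 kcal/mol too high. The step closes with a reaction energy of -18.0 kcal/mol from the first minimum to the last, with the products still together as one complex. The path started from a single starting conformer. The potential approximates ωB97M-V with def2-TZVPD. The energy of the saddle point was lowered by three tenths of a kcal/mol, a correction fitted to DFT on similar steps.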